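Student: When `N[C@H]1C[C@@H](N)C1` falls apart into two molecules of `C=CN`, how does the ring come open, and how high is the climb?

Tutor: Start with what is drawn. The labelled reaction is `N[C@H:1]1[CH2:7][C@@H:6](N)[CH2:3]1>>N[CH:1]=[CH2:3].N[CH:6]=[CH2:7]`. The ring has four carbon atoms. C1 and C6 each carry an amino group and a hydrogen, and they sit across the ring from each other. C3 and C7 are plain methylene carbons that lie between them. The ring bonds C1-C7 and C6-C3 break. The ring bond C1-C3 rises to a double bond, and C6-C7 rises to a double bond as well. Each bond that breaks joins one carbon with an amino group to one methylene carbon, and each fragment keeps one amino group on its new double bond.

A forecaster who saw only these structures was asked four things. The forecaster reasoned that a twofold symmetry maps one breaking bond onto the other. Nothing in the substitution should therefore single out one of them, so both were expected to stretch in unison. The forecaster thought that splitting such a ring costs much energy and should look like the homolysis of a carbon-carbon bond. It reasoned that each nitrogen lone pair would stabilise the radical centre growing next to it, and that the products would profit from conjugation between nitrogen and the new double bond. The forecaster concluded that these effects would pull the barrier below that of the unsubstituted ring. It reasoned that the reaction energy should be small or favourable, so the saddle point was expected to be central. With a single symmetric saddle, the path was expected to run in one stage, with no diradical shelf behind the top.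

Now we walk along the computed path. Two conventions come first. For the energies, unless something else is named, an energy here is an electronic energy at B3LYP-D3(BJ)/def2-SVP in the gas phase, and a barrier is counted from the minimum at the reactant end of the path. For the bonds, the bond orders are of Wiberg's kind, in the IAO basis.

Look at the two breaking ring bonds near the reactant end: at 5% of the stretch of the path in which the bonds change the electronic energy at B3LYP-D3(BJ)/def2-SVP in the gas phase is 19.0 kcal/mol above the minimum at the reactant end of the path, with C1-C7 at 1.76 Å (bond order 0.91), C6-C3 at 1.76 Å (0.91). Keep your eye on the same two bonds and go on to the product end, where at 97% of that stretch the energy is 57.7 kcal/mol, with C1-C7 at 2.32 Å (bond order 0.06), C6-C3 at 2.32 Å (0.06).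

Between these two points lies the top of the path. The calculation finds a 70.7 kcal/mol barrier in electronic energy above the minimum at the reactant end of the path at B3LYP-D3(BJ)/def2-SVP in the gas phase. A single-point energy on the same geometries yields a 78.8 kcal/mol barrier in electronic energy above the minimum at the reactant end of the path at ωB97M-V/def2-TZVP//B3LYP-D3(BJ)/def2-SVP in the gas phase. On the height of the climb, the blind forecast of 52.0 kcal/mol for the barrier in electronic energy above the minimum at the reactant end of the path at B3LYP-D3(BJ)/def2-SVP in the gas phase came out 18.7 kcal/mol too low.

What about the sequence of the two breaking bonds? The blind forecast that the two bonds would change together along the path holds: along the path C1-C7 and C6-C3 change together. As for where the saddle point sits, the forecast that the transition state would be central does not hold: judged by how far the bond changes have come, the transition state is late. That leaves the number of stages: the forecast that the path would run in one stage holds: the path has a single stage.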